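`C[C@H:6](Cl)[C:3](=O)[N:2]=[N+:4]=[N-:9]>>C[C@H:6](Cl)[N:2]=[C:3]=O.[N:4]#[N:9]`

`COC(=O)[C@H:6](C)[C:3](=O)[N:2]=[N+:4]=[N-:9]>>COC(=O)[C@H:6](C)[N:2]=[C:3]=O.[N:4]#[N:9]`

The two reactions shown share their class: either one, taken from left to right as drawn, is a Curtius rearrangement.

The single change between the two structures is the group on C6: a chlorine atom in the chloro member, and a methoxycarbonyl group, bound through its carbonyl carbon, in the methoxycarbonyl member. On the left-hand side of each reaction stands one molecule, an acyl azide, in which C3 carries the carbonyl oxygen and is joined to C6 and to the azide chain N2, N4, N9. On the right-hand side stand two molecules: an isocyanate, in which C6 is bound to N2 and N2 to C3, and dinitrogen, made up of N4 and N9. The same bonds change in both members. C6-N2 is a new bond, present on the right-hand side alone. C6-C3 is lost, and N2-N4 is lost. C3-N2, single on the left-hand side, rises to a double bond, and N4-N9, double on the left-hand side, rises to a triple bond. The changed group stands directly on C6, an atom whose bonds change: on the left-hand side C6 holds it beside the bond to C3, on the right-hand side beside the bond to N2. The methoxy part of the methoxycarbonyl group lies further off.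

Reactants and products keep the structures optimised at B3LYP-D3(BJ)/def2-SVP, where their harmonic frequencies are computed as well; the four reaction energies are computed at B3LYP-D3(BJ)/def2-SVP for the gas phase; which member has the lower, that is the more negative, reaction energy is said only for differences above 1.0 kcal/mol; either member's reaction energy is a difference between the separate, relaxed molecules of the two sides: right-hand side less left-hand side; in the free energies the temperature is 298.15 K and each molecule is an ideal gas at 1 atm; both reactions split one molecule into two; the entropy gained with the new free motion enters only the free energy, with a minus sign.

In electronic energy the reaction energy of the chloro member is -46.8 kcal/mol and that of the methoxycarbonyl member -45.2 kcal/mol: a difference of 1.6 kcal/mol, and the chloro member lies lower.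

The chloro member's reaction energy in free energy amounts to -59.6 kcal/mol, the methoxycarbonyl member's to -57.2 kcal/mol; the difference comes to 2.4 kcal/mol, and the lower value belongs to the chloro member.

Subtracting the chloro member's reaction energy from the methoxycarbonyl member's gives the energy of a formal exchange: the methoxycarbonyl member's reaction forwards, the chloro member's backwards.

On going from electronic energy to free energy the reaction energy of the chloro member shifts by -12.8 kcal/mol, the one of the methoxycarbonyl member by -12.0 kcal/mol; the difference was +1.6 kcal/mol and becomes +2.4 kcal/mol: a change of 0.8 kcal/mol.

From 203 reactions of this class 297 pairs were formed and counted: a pair's difference changes by a median of 0.4 kcal/mol, against 12.7 kcal/mol for a reaction energy alone, both as sizes; in eight pairs out of ten the change is 0.8 kcal/mol or less; for the 148 pairs that can be ranked in electronic energy, the ranking in free energy is the same in 126, reversed in none and too close to call in 22; this pair was itself counted.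

Given a further pair from this class, take the difference as it stands in electronic energy and use that value in free energy: eight pairs out of ten stay within 0.8 kcal/mol; in 126 of the 148 ranked pairs the lower member stays the same; one reaction energy alone shifts by 12.7 kcal/mol in the median, at least double the 0.4 kcal/mol of a difference; agreement between the two settings is counted; the accuracy of the harmonic treatment is a separate matter.

For this pair the rule is off by 0.8 kcal/mol, a miss within the 0.8 kcal/mol that covers eight pairs in ten; the ranking is the same both times: the chloro member lies lower in electronic energy and in free energy.

How often such an estimate holds was counted on some computed cases of the class; for further cases it may hold less often.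

With the geometries unchanged, a better level, ωB97M-V/def2-TZVP, gives electronic reaction energies of -55.7 kcal/mol for the chloro member and -54.7 kcal/mol for the methoxycarbonyl member.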